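What the forecaster could see: the structures, the bonds that change, the level, the medium and what was asked. What it could not see: any number of the calculation.

The step on the page: `C(O)[C@@H]1CC[C@@H](O1)N1C=CC(=O)[C@H](C1=O)[NH2+:8][C@:5]([O-:3])(OC(C)(C)C)Oc1ccccc1.[nH:7]1cccc[c:9]1=[O:6]>>O(C(C)(C)C)[C@@:5](Oc1ccccc1)([OH:3])[NH:8][C@H]1C(N(C=CC1=O)[C@@H]1O[C@@H](CC1)CO)=O.c1c[c:9]([n:7]cc1)[OH:6]`. In kind, the step is a proton relay through 2-pyridone that turns a zwitterionic tetrahedral adduct into the neutral one.

Reading the drawing, C5 in the substrate bears a tert-butoxy group, a phenoxy group, O3 and N8. O3 carries a formal negative charge. N8 carries a formal positive charge and holds H8. In the pyridone, H7 sits on N7, and O6 is double-bonded to C9, the ring neighbour of N7. Between the two sides, O3-H7 and H8-O6 form, while N8-H8 and N7-H7 break. O6-C9 falls to a single bond. On the product side the adduct has no formal charges, and the pyridone has become the hydroxypyridine, with the former H8 on O6.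

Now the forecast. The forecaster reasoned that separated charges on adjacent positions were strongly destabilising in the gas phase. It judged the alkoxide a very strong base and the ammonium a strong acid. The forecaster concluded that charge neutralisation should supply a large driving force. It expected an early transition state and a barrier to match. It thought the free energy correction should shift the barrier only slightly. It expected the loss of zero-point energy in the two stretching modes to lower the barrier. The forecaster argued that little entropy should change because the cyclic array was assembled in the reactant.

For the geometry, the forecaster pictured a concerted but asynchronous transition state. It reasoned that the alkoxide was the stronger driving partner. It expected H7 to be well separated from N7 at the transition state. It expected H8 to remain closer to N8 and the forming H8-O6 bond to be long.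

The source of both geometries and energies is the neural network potential OrbMol v2. Barriers count from the minimum at the start of the path, as gas-phase free energy (low modes treated after Grimme, 1 atm and 298 K); in that minimum the molecules lie together as a single complex.

Energies next. The step comes with a -3.1 kcal/mol reaction energy, from the first minimum to the last, where the products lie together as one complex. The computation returns a 1.8 kcal/mol barrier. The blind guess of 2.0 kcal/mol for the barrier lies 0.2 kcal/mol over the calculated value. The start is one located arrangement of the partners, in one conformer, which need not be the lowest.

Then the geometry, beginning with the proton on the nitrogen of the substrate. The reactant has N8-H8 at 1.05 Å at the reactant end of the path, and the saddle point has N8-H8 measuring 1.30 Å in the transition state. For the proton arriving on the alkoxide oxygen, the saddle point shows O3-H7 of length 1.46 Å at the transition state, and the product shows O3-H7 of length 1.00 Å in the path's last minimum.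

The bond orders are Wiberg values, from GFN2-xTB. The two forming bonds have a bond order of 0.20 for O3-H7 at the saddle point and a bond order of 0.43 for H8-O6. The two breaking bonds have a bond order of 0.44 for N8-H8 and a bond order of 0.69 for N7-H7. Away from the hydrogens, the saddle point has a bond order of 1.24 for C5-O3, a bond order of 0.80 for N8-C5 and a bond order of 1.35 for O6-C9.

Back on the pyridone, the reactant has N7-H7 of length 1.04 Å at the start of the path, and the saddle point has N7-H7 measuring 1.10 Å at the transition state. The guess of 1.25 Å for N7-H7 is 0.15 Å longer than the calculated value.

The remaining distance joins H8 to O6. The product has H8-O6 of length 0.99 Å at the product end, and the saddle point has H8-O6 of length 1.21 Å at the saddle point. The forecast of 1.40 Å for H8-O6 is 0.19 Å longer than the calculated value. The guess that H8 would remain closer to N8 did not hold: at the saddle point it lies closer to O6, and its transfer leads that of H7. The potential imitates ωB97M-V with def2-TZVPD. The energy of the saddle point was lowered by three tenths of a kcal/mol, a shift fitted to DFT on steps of this kind.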